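Look first at what sits on the reacting atoms in `C=C/[CH:7]=[N+:3](\C)[CH2-:5].C[C:2]#[C:8]c1ncco1>>C=C[C@@H:7]1[N:3](C)[CH2:5][C:2](C)=[C:8]1c1ncco1`. In the first partner, C7 carries a vinyl group and one hydrogen and is drawn double-bonded to N3. N3 carries a methyl group and the formal positive charge. C5, on its other side, is a methylene end with the formal negative charge. In the second partner, C2 carries a methyl group and C8 carries an oxazole ring, joined through the ring carbon that lies between the oxygen and the nitrogen.

The step drawn here, read from left to right, is a 1,3-dipolar cycloaddition of an azomethine ylide to an alkyne.

C7-C8 and C5-C2 are the two new bonds, C7-N3 drops to a single bond, and the triple bond between C2 and C8 ends as a double bond. The product is a five-membered ring holding N3, C5, C2, C8 and C7.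

The forecaster reasoned that the vinyl group would spread some charge and make the ylide less reactive. It reasoned that the oxazole ring would lower the empty orbitals of the alkyne and help bond formation with the nucleophilic end of the ylide. The methyl group on the alkyne was expected to raise the barrier slightly. The forecaster judged that an alkyne would be a stiffer partner than an alkene, but that the high reactivity of the ylide should weigh against this. For the overall energy change, the forecaster expected a negative value because two new carbon-carbon bonds would form at the expense of one alkyne pi bond and the weak pi system of the ylide. It reasoned that the zwitterionic reactant would be a high-energy species beside a neutral amine ring.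

Now the climb from the complex. What follows is electronic energy at ωB97M-V/def2-TZVP on geometries from B3LYP-D3(BJ)/def2-SVP in the gas phase, with each barrier counted from the complex of the two partners, wherever nothing else is named. The calculation gives a barrier of 6.0 kcal/mol in electronic energy above the complex of the two partners at ωB97M-V/def2-TZVP//B3LYP-D3(BJ)/def2-SVP in the gas phase. The blind forecast of 11.0 kcal/mol for the barrier in electronic energy above the complex of the two partners at ωB97M-V/def2-TZVP//B3LYP-D3(BJ)/def2-SVP in the gas phase lies 5.0 kcal/mol over the calculated value.

Going on through the kinds of energy, the first stop is a barrier of 6.4 kcal/mol in electronic energy with zero-point energy above the complex of the two partners at ωB97M-V/def2-TZVP//B3LYP-D3(BJ)/def2-SVP in the gas phase. Next comes a barrier of 5.6 kcal/mol in enthalpy above the complex of the two partners at ωB97M-V/def2-TZVP//B3LYP-D3(BJ)/def2-SVP in the gas phase. Then comes a barrier of 7.7 kcal/mol in free energy (harmonic, 1 atm) above the complex of the two partners at ωB97M-V/def2-TZVP//B3LYP-D3(BJ)/def2-SVP in the gas phase.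

The treatment after Grimme gives each vibration an entropy between that of a harmonic oscillator and that of a free rotor, closer to the rotor the softer the vibration, while zero-point energy and enthalpy stay harmonic. That treatment brings a barrier of 7.2 kcal/mol in free energy (low modes after Grimme, 1 atm) above the complex of the two partners at ωB97M-V/def2-TZVP//B3LYP-D3(BJ)/def2-SVP in the gas phase. The other standard state comes with a barrier of 7.7 kcal/mol in free energy (harmonic, 1 M) above the complex of the two partners at ωB97M-V/def2-TZVP//B3LYP-D3(BJ)/def2-SVP in the gas phase and a barrier of 7.2 kcal/mol in free energy (low modes after Grimme, 1 M) above the complex of the two partners at ωB97M-V/def2-TZVP//B3LYP-D3(BJ)/def2-SVP in the gas phase.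

What remains is where the step leads. The step ends with a -77.4 kcal/mol reaction energy in electronic energy between the minima at the two ends of the path at ωB97M-V/def2-TZVP//B3LYP-D3(BJ)/def2-SVP in the gas phase. Beside it stands a -69.5 kcal/mol reaction energy in electronic energy between the minima at the two ends of the path at B3LYP-D3(BJ)/def2-SVP in the gas phase. The blind forecast of -57.0 kcal/mol for the reaction energy in electronic energy between the minima at the two ends of the path at ωB97M-V/def2-TZVP//B3LYP-D3(BJ)/def2-SVP in the gas phase lies 20.4 kcal/mol over the calculated value.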